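Read off the structures as drawn, the reaction `O=[C:5]1[CH2:3][C@@H:2](c2cccc(F)c2)[CH2:6]1>>O=[C:5]=[CH2:3].Fc1cccc([CH:2]=[CH2:6])c1` has a carbonyl group at C5 and an aryl group at C2. The step drawn here, read from left to right, is a [2+2] cycloreversion of a cyclobutanone to a ketene and an alkene.

The reactant `O=[C:5]1[CH2:3][CH:2](c2cccc(F)c2)[CH2:6]1` has a four-membered ring that runs from C5 through C3, C2 and C6 and back to C5. C5 is the carbonyl carbon, and its oxygen stands outside the ring. C3 and C6 are the two ring neighbours of C5, each a methylene group bearing two hydrogens. As drawn, C3 and C6 bear the same groups, and the labels alone tell them apart. C2 has no bond to C5; it is bonded to C3, to C6, to one hydrogen and to the aryl group. That group is a phenyl ring with a fluorine meta to the point of attachment. None of its atoms carries a label, and the bonds that change all lie in the four-membered ring. The carbon-oxygen double bond at C5 stands on both sides of the arrow.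

Two bonds break, C3-C2 and C6-C5, and these two share no atom. The other two ring bonds each rise to a double bond: C3-C5 and C2-C6. The drawing names the bonds that change and gives no order in time for these changes.

On the right of the arrow the ring is gone and two molecules stand apart. In the ketene `[CH2:3]=[C:5]=O`, C5 bears the oxygen and a new double bond to C3, and C3 bears its two hydrogens. In the alkene `[CH2:6]=[CH:2]c1cccc(F)c1`, the new double bond joins C2, which bears the aryl group and one hydrogen, to C6, a terminal methylene.

Both barriers count from the reactant at its lowest located minimum, at B3LYP-D3(BJ)/def2-SVP, with geometries and harmonic frequencies of that level, as an ideal gas at 298.15 K and 1 atm; in this class one molecule passes through the saddle point. Added here are the changes in zero-point energy and thermal enthalpy and the entropy term, which is minus the temperature times the change in entropy. This reaction's barrier: 40.6 kcal/mol in electronic energy, 39.1 kcal/mol in free energy; the correction is -1.5 kcal/mol. 44 reactions of the class are counted: their median correction is -1.9 kcal/mol, and four of five run from -2.7 kcal/mol to -1.4 kcal/mol; here it lies inside that range. What to try on a further reaction of the class: take off 1.9 kcal/mol, allow a margin of 0.8 kcal/mol; at least four cases in five stayed inside that. 40.6 kcal/mol less 1.9 kcal/mol leaves 38.7 kcal/mol; computed: 39.1 kcal/mol; the gap, 0.4 kcal/mol, lies inside the margin.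

How often such an estimate holds was counted on some computed cases of the class; for further cases it may hold less often.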